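Two bonds have to form in `[CH:8]#[N+:4][S-:3].N#CC/[N:6]=[CH:1]/c1ccccc1>>N#CC[N:6]1[CH:8]=[N:4][S:3][C@H:1]1c1ccccc1`: C8-N6 and S3-C1. In the same step C8-N4 drops to a double bond and N6-C1 drops to a single bond, and C8 ends up in the new ring between N4 and N6. The molecule `[CH:8]#[N+:4][S-:3]` carries a hydrogen on C8; the molecule `C[C:8]#[N+:4][S-:3]` carries a methyl group there. Its reaction partner, `N#CC/[N:6]=[CH:1]/c1ccccc1`, stays as it is. The change therefore sits directly on a reacting atom: C8 gains the new bond to N6, and N4 stands between C8 and S3.

What has to be known, then, and in what order? How high is the barrier in each member? At the transition state, what happens at C8-N6, the new bond on the carbon that carries the group? And what happens at S3-C1, at the other end of that molecule?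

The barrier comes first, and one convention covers it: barriers are counted from the separated molecules; unless something else is named they are given in electronic energy, in the gas phase, at ωB97M-V/def2-TZVP//B3LYP-D3(BJ)/def2-SVP. In the calculation, from the hydrogen member to the methyl member the barrier in electronic energy above the separated molecules at ωB97M-V/def2-TZVP//B3LYP-D3(BJ)/def2-SVP in the gas phase goes down by 1.1 kcal/mol, from 2.4 kcal/mol to 1.3 kcal/mol.

That is one energy for each member, and an energy alone says nothing about structure. Each transition state has to be read one bond at a time. The group stands on C8, and the bond to ask about next is C8-N6. The hydrogen member has a C8-N6 distance of 2.03 Å at the transition state of the hydrogen member, and the methyl member has a C8-N6 distance of 2.00 Å at the transition state of the methyl member.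

A distance leaves open how much of a bond exists. The measure for that is a bond order, and the bond orders are of Wiberg's kind, in the IAO basis, at B3LYP-D3(BJ)/def2-SVP. Measured that way, the share of its change in bond order that C8-N6 has made at the transition state of the hydrogen member, 30%, and that at the transition state of the methyl member, 33%, are about the same.

The question moves to S3-C1, at the other end of the molecule that carries the group. How long is it in the two optimised structures? Here S3-C1 at the transition state of the hydrogen member, 2.89 Å, is longer than that bond at the transition state of the methyl member, 2.76 Å. And its bond order? The share of its change in bond order that S3-C1 has made at the transition state of the methyl member, 25%, is larger than that at the transition state of the hydrogen member, 18%.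

Where do the two structures stand on the path as a whole? The transition state is early in both members. A sceptic also asks where the step ends, and here the reaction energy in electronic energy between the separate, relaxed molecules of the two sides at ωB97M-V/def2-TZVP//B3LYP-D3(BJ)/def2-SVP in the gas phase for the methyl member, -44.2 kcal/mol, is higher than that for the hydrogen member, -46.1 kcal/mol. Another pair of barriers comes from the method that supplied the geometries: the barrier in electronic energy above the separated molecules at B3LYP-D3(BJ)/def2-SVP in the gas phase for the methyl member, -3.6 kcal/mol, is lower than that for the hydrogen member, -2.2 kcal/mol.

Which distance at the transition state goes with the barrier in this pair?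

In this pair the lower barrier in electronic energy above the separated molecules at ωB97M-V/def2-TZVP//B3LYP-D3(BJ)/def2-SVP in the gas phase goes with the shorter S3-C1 distance at the transition state.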